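Student: My paper quotes one barrier for this rearrangement; how does that number differ when the level of theory is changed?

Tutor: Let us look at the step itself. In `C[N:9]([CH2:4][CH:5]=[CH2:8])[C:7](c1ccccn1)=[CH2:3]` one new bond, C3-C8, forms, and one bond, N9-C4, breaks. Four further bonds change their order along the way. C7-N9 rises to a double bond and C4-C5 rises to a double bond. C3-C7 drops to a single bond and C5-C8 drops to a single bond. The methyl group on N9 and the pyridyl ring on C7 keep their places throughout, and what comes out is `C/[N:9]=[C:7](\c1ccccn1)[CH2:3][CH2:8][CH:5]=[CH2:4]`. Follow the labels round: C3, C7, N9, C4, C5, C8. At the saddle point these reacting atoms form a ring of six atoms, and its shape is a chair.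

The saddle point and the minima on both sides were optimised at B3LYP-D3(BJ)/def2-SVP in the gas phase. Each of the other levels is a single point on those geometries. Two things are open. What does going to each of the other levels do to the barrier? And how high is the barrier at each of them?

Before any energy we need a convention: barriers are counted from the reactant at its lowest located minimum; unless something else is named they are given in electronic energy, in the gas phase, at B3LYP-D3(BJ)/def2-SVP.

Now the shifts, taking the levels by name, one after another. Keeping the same functional and exchanging the basis set, going from B3LYP-D3(BJ)/def2-SVP to B3LYP-D3(BJ)/6-31G(d)//B3LYP-D3(BJ)/def2-SVP, in electronic energy in the gas phase, lowers the barrier, counted from the reactant at its lowest located minimum, by 2.0 kcal/mol. Next come two levels that share a functional. For one of them, going from B3LYP-D3(BJ)/def2-SVP to M06-2X/6-311+G(d,p)//B3LYP-D3(BJ)/def2-SVP, in electronic energy in the gas phase, raises the barrier, counted from the reactant at its lowest located minimum, by 3.0 kcal/mol. For its partner, going from B3LYP-D3(BJ)/def2-SVP to M06-2X/def2-TZVP//B3LYP-D3(BJ)/def2-SVP, in electronic energy in the gas phase, raises the barrier, counted from the reactant at its lowest located minimum, by 3.8 kcal/mol. One level is left, and here going from B3LYP-D3(BJ)/def2-SVP to ωB97X-D/6-311+G(d,p)//B3LYP-D3(BJ)/def2-SVP, in electronic energy in the gas phase, raises the barrier, counted from the reactant at its lowest located minimum, by 4.6 kcal/mol.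

With the shifts in hand we can turn to the barriers themselves, in the same order of levels. The geometry's own level has a barrier of 34.1 kcal/mol in electronic energy above the reactant at its lowest located minimum at B3LYP-D3(BJ)/def2-SVP in the gas phase. The second basis set yields a barrier of 32.1 kcal/mol in electronic energy above the reactant at its lowest located minimum at B3LYP-D3(BJ)/6-31G(d)//B3LYP-D3(BJ)/def2-SVP in the gas phase. Next in the order stands a barrier of 37.1 kcal/mol in electronic energy above the reactant at its lowest located minimum at M06-2X/6-311+G(d,p)//B3LYP-D3(BJ)/def2-SVP in the gas phase. Its partner has a barrier of 37.8 kcal/mol in electronic energy above the reactant at its lowest located minimum at M06-2X/def2-TZVP//B3LYP-D3(BJ)/def2-SVP in the gas phase. The remaining level returns a barrier of 38.7 kcal/mol in electronic energy above the reactant at its lowest located minimum at ωB97X-D/6-311+G(d,p)//B3LYP-D3(BJ)/def2-SVP in the gas phase.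

You may also ask where the product lies relative to the reactant. For the geometry's own level the calculation finds a reaction energy of -5.2 kcal/mol in electronic energy between the separate, relaxed molecules of the two sides at B3LYP-D3(BJ)/def2-SVP in the gas phase. The second basis set has a reaction energy of -7.2 kcal/mol in electronic energy between the separate, relaxed molecules of the two sides at B3LYP-D3(BJ)/6-31G(d)//B3LYP-D3(BJ)/def2-SVP in the gas phase. Then comes a reaction energy of -5.4 kcal/mol in electronic energy between the separate, relaxed molecules of the two sides at M06-2X/6-311+G(d,p)//B3LYP-D3(BJ)/def2-SVP in the gas phase. Beside it stands a reaction energy of -5.0 kcal/mol in electronic energy between the separate, relaxed molecules of the two sides at M06-2X/def2-TZVP//B3LYP-D3(BJ)/def2-SVP in the gas phase. The list closes with a reaction energy of -7.1 kcal/mol in electronic energy between the separate, relaxed molecules of the two sides at ωB97X-D/6-311+G(d,p)//B3LYP-D3(BJ)/def2-SVP in the gas phase.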